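Which of all these numbers is the barrier of this step?

Start with the ring of atoms in which the bonds change, and read it off the drawing: `Fc1ccc([N:7]=[N+:4]=[N-:8])cc1.CO[C:6](C)=[CH2:1]>>CO[C@@:6]1(C)[N:8]=[N:4][N:7](c2ccc(F)cc2)[CH2:1]1`. Five atoms make up that ring at the transition state: N7, N4 and N8 of the azide, C6 and C1 of the alkene. N7 is the nitrogen that carries the benzene ring with its fluorine, and N8 is the terminal nitrogen. C6 bears the methoxy and methyl groups, and C1 is the methylene end. N7-C1 forms at the methylene end, and N8-C6 forms at the carbon with the methoxy group. The step drawn here, read from left to right, is a 1,3-dipolar cycloaddition of an azide to an alkene.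

One saddle point lies between these two ends of the step. How high does it stand, in which kind of energy, and counted from where? Unless something else is named, an energy here is an electronic energy at ωB97M-V/def2-TZVP on geometries from B3LYP-D3(BJ)/def2-SVP in the gas phase and a barrier is counted from the separated molecules. On that footing the step has a 26.9 kcal/mol barrier in electronic energy above the separated molecules at ωB97M-V/def2-TZVP//B3LYP-D3(BJ)/def2-SVP in the gas phase.

Now walk through the kinds of energy in turn. Zero-point energy is the vibrational energy that a molecule keeps even in its lowest state. Next comes a 27.5 kcal/mol barrier in electronic energy with zero-point energy above the separated molecules at ωB97M-V/def2-TZVP//B3LYP-D3(BJ)/def2-SVP in the gas phase. Enthalpy gives a 27.2 kcal/mol barrier in enthalpy above the separated molecules at ωB97M-V/def2-TZVP//B3LYP-D3(BJ)/def2-SVP in the gas phase. Free energy comes next, and here the step has a 39.9 kcal/mol barrier in free energy (harmonic, 1 atm) above the separated molecules at ωB97M-V/def2-TZVP//B3LYP-D3(BJ)/def2-SVP in the gas phase. The treatment of the low modes is another setting, and it gives a 41.0 kcal/mol barrier in free energy (low modes after Grimme, 1 atm) above the separated molecules at ωB97M-V/def2-TZVP//B3LYP-D3(BJ)/def2-SVP in the gas phase. The standard state is the last setting, and the two free energies for it are a 38.0 kcal/mol barrier in free energy (harmonic, 1 M) above the separated molecules at ωB97M-V/def2-TZVP//B3LYP-D3(BJ)/def2-SVP in the gas phase and a 39.1 kcal/mol barrier in free energy (low modes after Grimme, 1 M) above the separated molecules at ωB97M-V/def2-TZVP//B3LYP-D3(BJ)/def2-SVP in the gas phase.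

From where is the barrier counted? All of these stand on the separated molecules as zero. A second zero gives the step a 27.4 kcal/mol barrier in electronic energy above the complex of the two partners at ωB97M-V/def2-TZVP//B3LYP-D3(BJ)/def2-SVP in the gas phase. The free energy on the same zero is a 30.3 kcal/mol barrier in free energy (harmonic, 1 atm) above the complex of the two partners at ωB97M-V/def2-TZVP//B3LYP-D3(BJ)/def2-SVP in the gas phase. How far apart do the two zeros lie? Counted from the complex of the two partners the barrier in electronic energy at B3LYP-D3(BJ)/def2-SVP in the gas phase is 3.2 kcal/mol higher than counted from the separated molecules. The depth of the complex is no sharp number here: in a double-zeta basis close partners borrow each other's basis functions, and that lowers both the complex and the transition state by a few kcal/mol against the separated molecules.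

Where does the step lead? Its end is the five-membered ring of `CO[C@:6]1(C)[CH2:1][N:7](c2ccc(F)cc2)[N:4]=[N:8]1`, with N7-C1 and N8-C6 in place. The step has a -21.6 kcal/mol reaction energy in electronic energy between the minima at the two ends of the path at B3LYP-D3(BJ)/def2-SVP in the gas phase. The step shows a -27.2 kcal/mol reaction energy in electronic energy between the minima at the two ends of the path at ωB97M-V/def2-TZVP//B3LYP-D3(BJ)/def2-SVP in the gas phase.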